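`C[CH:3]=[O:4].C/[CH:2]=[CH:5]/N`

Both reactions join the aldehyde `C[CH:3]=[O:4]` to an alkene that carries an amino group on one of its two carbons and a methyl group on the other. In both, the carbonyl carbon C3 bonds to C5, the alkene carbon with the amino group, and the carbonyl oxygen O4 bonds to C2, the alkene carbon with the methyl group. C3-C5 and O4-C2 are the two new bonds. C5-C2 drops to a single bond, and C3-O4 drops to a single bond. The product holds a four-membered ring of C3, O4, C2 and C5, and the reacting atoms already form a ring of four atoms at the transition state.

One thing differs: the group on C5. In `C/[CH:2]=[CH:5]/N`, the hydrogen member, C5 bears a hydrogen atom; in `C/[CH:2]=[C:5](\C)N`, the methyl member, it bears a methyl group. C5 gains a bond in the reaction, and the varied group therefore stands directly on a reacting atom. How high is the barrier with each group in place? What happens to each new bond at the transition state? Where does each reaction end?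

For the energies, unless something else is named, an energy here is an electronic energy at ωB97M-V/def2-TZVP on geometries from B3LYP-D3(BJ)/def2-SVP in the gas phase, and a barrier is counted from the complex of the two partners. In the calculation, going from the hydrogen member to the methyl member raises the barrier in electronic energy above the complex of the two partners at ωB97M-V/def2-TZVP//B3LYP-D3(BJ)/def2-SVP in the gas phase by 1.1 kcal/mol, from 60.6 kcal/mol to 61.7 kcal/mol.

Now the transition states. On the computed paths, the transition state is central in both members. The varied group stands on C5. The bond to examine now is C3-C5, the new bond at that carbon. In the optimised structures, C3-C5 at the transition state of the hydrogen member, 1.87 Å, and C5-C3 at the transition state of the methyl member, 1.89 Å, are about the same. For the question of how far a bond has come, the bond orders are of Wiberg's kind, in the IAO basis, at B3LYP-D3(BJ)/def2-SVP. On that measure, the share of its change in bond order that C3-C5 has made at the transition state of the hydrogen member, 54%, and the share of its change in bond order that C5-C3 has made at the transition state of the methyl member, 53%, are about the same.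

The other new bond, O4-C2, ends on C2, the direct neighbour of C5. For this bond, O4-C2 at the transition state of the hydrogen member, 2.13 Å, and C2-O4 at the transition state of the methyl member, 2.12 Å, are about the same. As for its progress, the share of its change in bond order that O4-C2 has made at the transition state of the hydrogen member, 32%, and the share of its change in bond order that C2-O4 has made at the transition state of the methyl member, 32%, are about the same.

The paths end at the four-membered rings `C[C@@H]1O[C@H](C)[C@H]1N` and `C[C@@H]1O[C@H](C)[C@@]1(C)N`. For these two rings, the reaction energy in electronic energy between the minima at the two ends of the path at ωB97M-V/def2-TZVP//B3LYP-D3(BJ)/def2-SVP in the gas phase for the methyl member, -4.2 kcal/mol, is higher than that for the hydrogen member, -5.5 kcal/mol.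

How far does the effect on the barrier hang on the method? The calculation also gives a barrier of 62.6 kcal/mol in electronic energy above the complex of the two partners at B3LYP-D3(BJ)/def2-SVP in the gas phase for the hydrogen member. Beside it stands a barrier of 63.5 kcal/mol in electronic energy above the complex of the two partners at B3LYP-D3(BJ)/def2-SVP in the gas phase for the methyl member.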